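Which number do you mean when you say "the barrier" for this molecule losing carbon dioxide?

Start with the bonds: two have to break in `CC[C@H]1[C@H](C)[C@@H:6]2[CH:2]=[CH:8][C@H:1]1[C:4](=O)[O:5]2>>O=[C:4]=[O:5].CC[C@H]1[C@H](C)[CH:6]=[CH:2][CH:8]=[CH:1]1`, namely C1-C4 and C6-O5. Read the left side slowly. A six-membered carbon ring runs through C1, C8, C2 and C6 and two further carbons, one bearing an ethyl group and the other a methyl group. A bridge of C4 and O5 ties C1 to C6, and C4 also carries a doubly bonded oxygen. Breaking the two bonds frees that bridge as carbon dioxide. No pair of unbonded atoms becomes bonded here, but the drawing shows other bonds changing. C1-C8 rises to a double bond, C2-C6 rises to a double bond, and C8-C2 drops to a single bond. O5-C4 gains double-bond character.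

As drawn, from left to right, this step is a retro-Diels-Alder loss of carbon dioxide from the bicyclic adduct of a 2-pyrone and an alkene.

What is open can be put as three questions. How high does the saddle point stand? From which point is that height counted? How far does the number move when the method changes and the structures stay?

Let me settle the bookkeeping. In what I tell you, energies are given in electronic energy at ωB97M-V/def2-TZVP//B3LYP-D3(BJ)/def2-SVP in the gas phase, unless something else is named, and a barrier is counted from the reactant at its lowest located minimum.

In the calculation, the loss of carbon dioxide from `CC[C@H]1[C@H](C)[C@@H]2C=C[C@H]1C(=O)O2` comes with a 38.8 kcal/mol barrier in electronic energy above the reactant at its lowest located minimum at ωB97M-V/def2-TZVP//B3LYP-D3(BJ)/def2-SVP in the gas phase.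

Now the starting point. One molecule starts this step, so the count begins at that molecule. The path also has a minimum at its reactant end, and that minimum is a starting point of its own. The climb from it comes out as a 38.8 kcal/mol barrier in electronic energy above the minimum at the reactant end of the path at ωB97M-V/def2-TZVP//B3LYP-D3(BJ)/def2-SVP in the gas phase.

Next, keep the geometries and change the method. Level after level on the same structures (the saddle point and the minima on both sides, from B3LYP-D3(BJ)/def2-SVP), the barrier in electronic energy above the reactant at its lowest located minimum in the gas phase reads 32.2 kcal/mol at B3LYP-D3(BJ)/def2-SVP, 29.4 kcal/mol at B3LYP-D3(BJ)/def2-TZVP, 35.6 kcal/mol at PBE0-D3(BJ)/def2-TZVP and 38.8 kcal/mol at ωB97M-V/def2-TZVP.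

How far do these numbers move from the level that produced the geometries? With B3LYP-D3(BJ)/def2-SVP as the reference, B3LYP-D3(BJ)/def2-TZVP//B3LYP-D3(BJ)/def2-SVP gives a barrier, counted from the reactant at its lowest located minimum, that is 2.8 kcal/mol lower, in electronic energy in the gas phase. With B3LYP-D3(BJ)/def2-SVP as the reference, PBE0-D3(BJ)/def2-TZVP//B3LYP-D3(BJ)/def2-SVP gives a barrier, counted from the reactant at its lowest located minimum, that is 3.4 kcal/mol higher, in electronic energy in the gas phase.

Where does the step lead? It ends in carbon dioxide, `O=C=O`, and the ring with two double bonds, `CC[C@@H]1C=CC=C[C@H]1C`. The step shows a -4.9 kcal/mol reaction energy in electronic energy between the minima at the two ends of the path at B3LYP-D3(BJ)/def2-SVP in the gas phase. The path closes with a -1.7 kcal/mol reaction energy in electronic energy between the minima at the two ends of the path at ωB97M-V/def2-TZVP//B3LYP-D3(BJ)/def2-SVP in the gas phase.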